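`C[C:3]1(C)[C:4](=O)[O:1][C@H:5]1c1ccc(Br)cc1`

Exam question: how far along its path does the saddle point of this step lie, and where does that place the step among the others of its class?

On C3 of the reactant `C[C:3]1(C)[C:4](=O)[O:1][C@H:5]1c1ccc(Br)cc1` sit two methyl groups, and C3 carries no hydrogen. On C5 sit one hydrogen and a phenyl ring with a bromine atom para to C5, and C5 is the stereocentre of the molecule as drawn. C4 carries a carbonyl oxygen. O1 carries no substituent of its own: it is the ring oxygen, bonded to C4 and to C5. The ring has four atoms, in the order C3, C4, O1, C5, and C5 closes back onto C3. Next to C4 stand C3, with its two methyl groups, and O1; next to C5 stand the same two atoms.

As drawn, the step runs `C[C:3]1(C)[C:4](=O)[O:1][C@H:5]1c1ccc(Br)cc1>>C[C:3](C)=[CH:5]c1ccc(Br)cc1.O=[C:4]=[O:1]`.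

As drawn, from left to right, this step is a loss of carbon dioxide from a beta-lactone ([2+2] cycloreversion to an alkene).

Read from the labels, two bonds of the ring break: C3-C4, between two carbons, and C5-O1, between carbon and oxygen. The four-membered ring is thereby opened at two opposite edges, and two fragments separate. One fragment holds C3 and C5: C3-C5 rises to a double bond, and the product is the alkene `C[C:3](C)=[CH:5]c1ccc(Br)cc1`. C3 keeps its two methyl groups there, and C5 keeps its hydrogen and the bromophenyl group, so the double bond carries the two methyl groups at one end and the aryl group at the other. The other fragment holds C4 and O1: O1-C4 rises to a double bond, and with the carbonyl oxygen already on C4 this gives carbon dioxide, `O=C=O`. The bromine atom, the phenyl ring and the methyl groups stand outside the list of changing bonds: each passes into the alkene with its attachment as drawn. Every atom of the reactant is found in one of the two products, and the step has one reactant and two products.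

A bond's progress is the share made of its change in Wiberg bond order from end to end of the path; the energies, electronic, in the gas phase, at B3LYP-D3(BJ)/def2-SVP, count from the minimum at the reactant end of the path. 37.0 kcal/mol is the barrier, -15.9 kcal/mol the reaction energy. The saddle point has C3-C4 at 1.73 Å (bond order 0.60) and C5-O1 at 2.24 Å (bond order 0.16). 58%: so far, on the mean, the two breaking bonds have come at the saddle point; over 142 steps of the class, computed alike, the median is 59%, and the middle eight tenths run from 57% to 60%: this step lies at the lower edge of that span, within a point of its end. These steps split at their median reaction energy, -14.7 kcal/mol: the more downhill half has its saddle points at a median of 59%, the other half at 59%: within a point of each other: in this class the two halves do not part; this step is of the more downhill half. Over 87 classes computed alike the classes' saddle points lie at a median of 27% in the most downhill third of the classes, by their median reaction energies (-107.9 kcal/mol to -31.5 kcal/mol), of 39% in the middle third and of 51% in the third at the uphill end (-9.5 kcal/mol to +39.7 kcal/mol); this step's class, at -14.7 kcal/mol, stands in the middle third; for related steps textbooks know this direction, the more downhill the earlier the saddle point, as the Hammond postulate. In 0 of every 100 steps of this step's class the bond that stands in C3-C4's place is further along at the saddle point than the one in C5-O1's, in 98 the other way round; in 2 the two are level or no call can be made; in this step C5-O1 is the further along. Within 2 points of the median of this step's class: there lie eight of ten or more of its steps, and so much a next step of the class has to allow for. On the same geometries the more reliable ωB97M-V/def2-TZVP gives this step a barrier of 44.1 kcal/mol.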